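Exam question: which bonds change in `C=[C:2](/[N:5]=[N:4]/N)[CH:1]=O>>C=[C:2]=[N:5][N:4](N)[CH:1]=O`, and what margin belongs on the barrier of a further step of its class?

The ring of atoms in which the bonds change is C1, C2, N5 and N4, a ring of four atoms at the saddle point. What changes in this step is this: a carbon-nitrogen bond forms, a carbon-carbon bond breaks, a carbon-nitrogen single bond becomes a double bond and a nitrogen-nitrogen double bond becomes a single bond; the class of this step holds steps that start from one molecule, taken from a public data set and computed anew, that share one pattern of such changes with it. In the steps of one class the same bonds change and the same ones share an atom; the members have at most 10 non-hydrogen atoms.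

The reactant is an open chain. C2 carries a terminal methylene group through a carbon-carbon double bond, the formyl carbon C1 through a single bond, and N5 through a single bond; it has no hydrogen. N5 is double-bonded to N4, and N4 carries an amino group. C1 bears one hydrogen and a double-bonded oxygen, and three bonds separate it from N4 along the chain through C2 and N5. In the step, the new bond C1-N4 forms and C2-C1 breaks, which moves the formyl group from carbon to nitrogen. C2-N5 rises to a double bond and N5-N4 drops to a single bond. In the product, C2 bears two double bonds, to the methylene carbon and to N5, and N4 bears three single bonds, to N5, the amino nitrogen and C1.

One level throughout, B3LYP-D3(BJ)/def2-SVP, gas phase, geometries and harmonic frequencies included; in this class one molecule passes through the saddle point; each barrier is taken from the minimum at the reactant end of the path. The zero-point energy is the vibrational energy left at absolute zero; the saddle point's share less the starting point's is added to the electronic barrier. This step's barrier is 60.7 kcal/mol in electronic energy and 59.2 kcal/mol with zero-point energy: a correction of -1.5 kcal/mol. Over 31 counted steps of the class: a median correction of -2.1 kcal/mol, -2.9 kcal/mol to -1.4 kcal/mol for four in five; this step's correction lies inside that range. An estimate for a further step of the class: its electronic barrier with 2.1 kcal/mol taken off, give or take 0.8 kcal/mol; at least four counted steps in five bear that out. Checked on this step itself: 58.6 kcal/mol from the rule, 59.2 kcal/mol from the calculation, a distance of 0.6 kcal/mol, inside the margin.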